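Look at the reaction as drawn, `CO[C:6]1=[CH:5][C:1](=O)[C@@H:4]1C1CC1>>CO/[C:6]([CH:5]=[C:1]=O)=[CH:4]\C1CC1`, and begin with what sits on each labelled carbon. C6 carries the methoxy group through its oxygen. C4, its neighbour in the ring, carries one hydrogen and the cyclopropyl group, and you can see that it is a stereocentre in the reactant. C1 is the carbonyl carbon, bonded to C4 and C5, and C5 carries one hydrogen.

What does the reactant look like as a whole? You have a four-membered ring of carbons, with a double bond between C5 and C6 and the carbonyl group at C1, so this is a cyclobutenone.

Now turn to the right-hand side. Where has the ring gone? You can walk from the oxygen through C1, C5 and C6 to C4 along an open chain. C1 and C4 are joined on the left and have no bond on the right, so C1-C4 breaks. That is the one bond that breaks, and every other change is a change of order.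

What happens along the chain? C1-C5 rises to a double bond, which leaves C1 with double bonds to oxygen and to C5, so you now have a ketene carbon there. C5-C6 drops to a single bond. C6-C4 rises to a double bond, and the methoxy group and the cyclopropyl group now stand on the two carbons of that double bond. Each hydrogen stays on its carbon, and the cyclopropyl ring appears unchanged on both sides of the arrow.

How high is the saddle point between these two structures?

No structure was relaxed in a solvent: each number there rests on single points at the gas-phase geometries and is set against the gas phase; energies are electronic, at B3LYP-D3(BJ)/def2-SVP, the barrier counted from the minimum at the reactant end of the path; 0.5 kcal/mol or less counts as about the same.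

For this ring opening, the calculation finds a barrier of 22.6 kcal/mol in the gas phase.

For acetonitrile, the conductor-like model raises the barrier by 2.2 kcal/mol; SMD raises it by 2.4 kcal/mol.

For toluene, the conductor-like model raises the barrier by 1.2 kcal/mol; SMD raises it by 1.6 kcal/mol.

Acetonitrile leaves the barrier 1.0 kcal/mol above where toluene leaves it, both in the conductor-like model.

Charges are IAO charges.

The labelled atoms are the ring carbons C1, C4, C5 and C6 as drawn in the reactant, and at them C1-C4 breaks, C1-C5 and C6-C4 rise to double bonds, and C5-C6 drops to a single bond.

At the transition state the labelled atoms bear 0.16 e more charge, signs aside, than at the reactant end of the path.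

Take 100 steps computed alike whose labelled atoms bear over 0.10 e more charge, signs aside, at the transition state: acetonitrile in the conductor-like model lowers the barrier in 64 of them, leaves it about the same in 21 and raises it in 15; this step is among the 15 with the higher barrier; in SMD acetonitrile raises this step's barrier.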